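The two reactants are `[BH3-:4][NH3+:8]` and `C/[N:2]=[CH:7]/C(OC)OC`. In the first, boron B4 carries a formal negative charge and nitrogen N8 a formal positive charge, and each bears hydrogens, among them H4 on B4 and H8 on N8. In the second, C7 is doubly bonded to N2. C7 carries one hydrogen and a carbon that bears two methoxy groups, while N2 carries a methyl group. Going to the products `[BH2:4][NH2:8]` and `C[NH:2][CH2:7]C(OC)OC`, B4-H4 breaks and H4-C7 forms. Likewise H8-N8 breaks and H8-N2 forms. The bond C7-N2 drops to a single bond.

The forecaster reasoned that the hydrogen on boron should suit the carbon end of the double bond and that the hydrogen on nitrogen should suit the nitrogen end. It reasoned that the two oxygens next to C7 should ease the delivery to carbon. The methyl group on N2 was expected to help that nitrogen take up its hydrogen. From this the forecaster expected a barrier of middling height. For the reaction energy, the forecaster thought that taking two hydrogens from the boron partner should cost or yield next to nothing. It expected the saturation of the double bond to release energy, since two bonds to hydrogen would replace a weaker pi bond.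

Before any energy is quoted its convention has to be fixed: what follows is electronic energy at ωB97M-V/def2-TZVP on geometries from B3LYP-D3(BJ)/def2-SVP in the gas phase wherever nothing else is named, with each barrier counted from the separated molecules. For the saddle point the calculation gives a 12.0 kcal/mol barrier in electronic energy above the separated molecules at ωB97M-V/def2-TZVP//B3LYP-D3(BJ)/def2-SVP in the gas phase. On the height of this climb, the blind forecast of 22.0 kcal/mol for the barrier in electronic energy above the separated molecules at ωB97M-V/def2-TZVP//B3LYP-D3(BJ)/def2-SVP in the gas phase came out 10.0 kcal/mol too high. Between the two sides lies a reaction energy in electronic energy between the separate, relaxed molecules of the two sides at ωB97M-V/def2-TZVP//B3LYP-D3(BJ)/def2-SVP in the gas phase that comes to -31.0 kcal/mol. The blind forecast of -22.0 kcal/mol for the reaction energy in electronic energy between the separate, relaxed molecules of the two sides at ωB97M-V/def2-TZVP//B3LYP-D3(BJ)/def2-SVP in the gas phase came out 9.0 kcal/mol too high.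

From where else can the climb to this saddle point be counted? The second count yields a 23.6 kcal/mol barrier in electronic energy above the complex of the two partners at ωB97M-V/def2-TZVP//B3LYP-D3(BJ)/def2-SVP in the gas phase. The distance between the two zeros is also available at the level of the geometries: counted from the complex of the two partners the barrier in electronic energy at B3LYP-D3(BJ)/def2-SVP in the gas phase is 16.0 kcal/mol higher than counted from the separated molecules. The depth of the complex is no sharp number here: in a double-zeta basis close partners borrow each other's basis functions, and that lowers both the complex and the transition state by a few kcal/mol against the separated molecules.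

The remaining variable is the level of theory applied to fixed geometries: keeping the structures of the saddle point and of the minima on both sides as B3LYP-D3(BJ)/def2-SVP gave them, the barrier in electronic energy above the separated molecules in the gas phase is 3.4 kcal/mol at B3LYP-D3(BJ)/def2-SVP, 7.8 kcal/mol at M06-2X/6-311+G(d,p), 5.1 kcal/mol at ωB97X-D/def2-SVP, 10.7 kcal/mol at ωB97X-D/def2-TZVP and 12.0 kcal/mol at ωB97M-V/def2-TZVP. Each shift can be stated against the geometry's own level. With one functional, in electronic energy in the gas phase, the change from B3LYP-D3(BJ)/def2-SVP to M06-2X/6-311+G(d,p)//B3LYP-D3(BJ)/def2-SVP raises the barrier, counted from the separated molecules, by 4.4 kcal/mol. With another, in electronic energy in the gas phase, the change from B3LYP-D3(BJ)/def2-SVP to ωB97X-D/def2-SVP//B3LYP-D3(BJ)/def2-SVP raises the barrier, counted from the separated molecules, by 1.7 kcal/mol. In that functional's other basis, in electronic energy in the gas phase, the change from B3LYP-D3(BJ)/def2-SVP to ωB97X-D/def2-TZVP//B3LYP-D3(BJ)/def2-SVP raises the barrier, counted from the separated molecules, by 7.3 kcal/mol.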